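`COc1ccccc1[C:8]1=[CH:1][CH2:7][C:3](=[O:9])[CH2:4]1`

Bonds C7-C3 and C4-C3 are the ones to watch in `COc1ccccc1[C:8]1=[CH:1][CH2:7][C:3](=[O:9])[CH2:4]1>>COc1ccccc1[C:8]([CH:1]=[CH2:7])=[CH2:4].[C-:3]#[O+:9]`. As drawn, from left to right, this step is a cheletropic loss of carbon monoxide from a cyclic ketone to a diene. The reactant is a cyclic ketone with five ring atoms: C8, C1, C7, C3 and C4. C3 is the carbonyl carbon, double-bonded to O9, and its two ring neighbours C7 and C4 are methylene carbons with two hydrogens each. C8 and C1 share the one carbon-carbon double bond of this ring; C1 has one hydrogen, and C8 bears a benzene ring with a methoxy group on the ring carbon next to the point of attachment. C7-C3 breaks and C4-C3 breaks in the same step. C3 leaves with O9 as carbon monoxide, drawn with a triple bond, a formal minus charge on C3 and a formal plus charge on O9. C7-C1 rises to a double bond, and C8-C4 rises to a double bond, while C1-C8 drops to a single bond. The organic product is an open-chain diene with C7 and C4 as its methylene ends. The level is B3LYP-D3(BJ)/def2-SVP throughout, and the kind of energy is electronic; each barrier stands above the reactant at its lowest located minimum; the geometries are those optimised in the gas phase, and a solvent model enters by single-point energies on them. This step has a barrier of 54.7 kcal/mol in the gas phase and one of 57.3 kcal/mol in a conductor-like polarizable continuum model of acetonitrile, and the shift is +2.6 kcal/mol. Across the 453 steps counted in this class, the shift of the barrier has +1.9 kcal/mol as its median and +1.0 kcal/mol to +2.4 kcal/mol as the span of eight in ten; this step belongs to those counted and lies above that span. When a further step of the class is taken up, the estimate of the barrier in the conductor-like model of acetonitrile is the value in the gas phase plus 1.9 kcal/mol, in most cases within 0.9 kcal/mol, the farthest that the span runs from its median; that margin is on the change of medium alone. Taking this step as the case, 54.7 kcal/mol plus 1.9 kcal/mol is 56.6 kcal/mol, beside 57.3 kcal/mol computed in the conductor-like model of acetonitrile, a distance of 0.7 kcal/mol, inside the margin; without the 1.9 kcal/mol of the rule the gap is 2.6 kcal/mol; the margin goes by the span's longer side, so a step past the end that lies nearer the median may still be inside it.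

How often such an estimate holds was counted on some computed cases of the class; for further cases it may hold less often.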